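`Cc1ccc([Se:5]C)cc1.C[C:6](=[O:8])[O:4][OH:7]`

What changes, atom by atom, between the two sides of this step? Start with the reacting atoms as drawn: Se5 carries a methyl group and a benzene ring with a second methyl group para to the selenium, while in peracetic acid O7 carries H7 and is bonded to O4, which stands on the carbonyl carbon C6, itself bearing a methyl group and the double-bonded O8. The step as drawn is `Cc1ccc([Se:5]C)cc1.C[C:6](=[O:8])[O:4][OH:7]>>Cc1ccc([Se@@:5](C)=[O:7])cc1.C[C:6]([OH:8])=[O:4]`. The step drawn here, read from left to right, is an oxidation of a selenide to the selenoxide by a peracid.

On the left stand the selenide, with two carbon neighbours at Se5, and peracetic acid. On the right stand the selenoxide, in which Se5 has O7 as a third neighbour, drawn with a double bond and with one definite configuration at the selenium, and acetic acid, whose hydroxyl group is O8 with the former H7 on it. The new bonds are Se5-O7 and H7-O8. Gone are O7-O4 and O7-H7. O7 passes from O4 to Se5, and H7 passes from O7 to O8. At C6, O4-C6 rises to a double bond and C6-O8 drops to a single bond.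

Electronic energies in the gas phase are used throughout; one set of geometries, optimised at B3LYP-D3(BJ)/def2-SVP, serves both levels; by reaction energy is meant the difference between the separate, relaxed molecules of the two sides. For this step the calculation gives a reaction energy of -23.9 kcal/mol at B3LYP/def2-SVP and of -24.9 kcal/mol at B3LYP-D3(BJ)/def2-SVP; the shift is -1.0 kcal/mol. Within the class, over 36 counted steps, shifts run from -1.5 kcal/mol to -0.8 kcal/mol in eight cases of ten, with a median of -1.0 kcal/mol; this step is among those counted and lies inside that span. Given a further step of the class, the estimate of the reaction energy at B3LYP-D3(BJ)/def2-SVP is the value at B3LYP/def2-SVP less 1.0 kcal/mol; the margin is 0.5 kcal/mol, as far as that span reaches from the median; it is the shift's spread that the margin measures: how near either level comes to the true value is another matter. On this step -23.9 kcal/mol less 1.0 kcal/mol gives -24.9 kcal/mol, which is the value computed at B3LYP-D3(BJ)/def2-SVP to the tenth.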